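In `CC(C)[S@@:2](=O)[O:5][CH2:6][C:4](C)=[CH2:8]>>CC(C)[S:2](=O)([CH2:8][C:4](C)=[CH2:6])=[O:5]`, the bond C8-S2 has to form and the bond C6-O5 has to break. As drawn, from left to right, this step is a [2,3] rearrangement of an allyl sulfinate to an allyl sulfone. In the reactant, S2 carries the isopropyl group, an oxo oxygen and O5. O5 is bonded to the methylene carbon C6, and C6 is joined to C4, which bears a methyl group and a double bond to the terminal methylene carbon C8. In the product, C4-C6 rises to a double bond, C8-C4 drops to a single bond and O5-S2 rises to a double bond. The three-carbon chain is therefore attached through C6 to O5 in the reactant and through C8 to S2 in the product. Throughout, by bond order is meant the Wiberg bond order in the IAO basis, by charge the IAO charge, at B3LYP-D3(BJ)/def2-SVP. Does an intermediate lie between the two ends, or does a single saddle point connect them? The path runs in one stage. Its transition state, with a single imaginary frequency of 320i cm-1, has the reacting atoms in a ring of five atoms: S2, O5, C6, C4 and C8. How long are the two bonds at this point? The optimised structure has lengths of 2.56 Å for C8-S2 and 2.09 Å for C6-O5 at the transition state. The ends of the path give a C6-O5 distance of 1.44 Å at the reactant end of the path and a C8-S2 distance of 1.84 Å at the product end of the path. Which of the two bonds has come further? The saddle point has a bond order of 0.34 for C6-O5 at the transition state and a bond order of 0.21 for C8-S2. In terms of progress, C6-O5 stands at 64% of its change in bond order, and C8-S2 stands at 28% of its change in bond order. Along the path C8-S2 lags behind C6-O5. Where between reactant and product does this structure lie? The two forming and breaking bonds have made 46% of their change in bond order on average at the transition state, and this is a central transition state. Does O5 take up charge as C6-O5 stretches? The atom O5 shows a charge of -0.57 e on O5 at the reactant end of the path and a charge of -0.76 e on O5 at the transition state. How high is the saddle point, and where does the step end? Unless something else is named, an energy here is an electronic energy at ωB97M-V/def2-TZVP on geometries from B3LYP-D3(BJ)/def2-SVP in the gas phase and a barrier is counted from the minimum at the reactant end of the path. The calculation gives a barrier of 37.4 kcal/mol in electronic energy above the minimum at the reactant end of the path at ωB97M-V/def2-TZVP//B3LYP-D3(BJ)/def2-SVP in the gas phase. The step closes with a reaction energy of -10.4 kcal/mol in electronic energy between the minima at the two ends of the path at ωB97M-V/def2-TZVP//B3LYP-D3(BJ)/def2-SVP in the gas phase.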